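At the reactant end of the path the molecule is `[H]/N=[N:4]\N(N)[C:8](=C)[CH:1](C)C`. Its connectivity can be read off atom by atom. C8 carries a terminal methylene group through a double bond, and it is bonded to C1 and to a nitrogen. C1 is the branching carbon of an isopropyl group: it holds one hydrogen and two methyl groups. The nitrogen on C8 carries two further nitrogens, an amino nitrogen and N4. N4 is joined by a double bond to a terminal nitrogen that bears one hydrogen. Along the chain from C1 to N4 stand two atoms, C8 and the nitrogen bonded to it.

The step leads to `C=[C-:8][N+](=[NH2+])[N:4]([NH-])[CH:1](C)C`. In this structure C1 is bonded to N4, and C8 is bonded to the methylene group and to the nitrogen alone. Two bonds change: C1-N4 forms and C1-C8 breaks. The isopropyl group thus moves from C8 to N4. The reactant as drawn has no formal charges. The drawn product has four: a negative one on C8, a positive one on the nitrogen bonded to C8, a positive one on the terminal nitrogen attached to that centre, and a negative one on the nitrogen attached to N4.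

Three questions are open. How high does the path climb between these two structures? Where, in the stretch of the path in which the bonds change, does the transition state lie? And do the two bonds change together or one after the other?

Two conventions apply to all that comes next. Barriers are counted from the minimum at the reactant end of the path; unless something else is named they are given in electronic energy, in the gas phase, at B3LYP-D3(BJ)/def2-SVP. The charges are IAO charges and the bond orders are of Wiberg's kind, in the IAO basis.

What there is to look at in the molecule is the pair of contacts around C1, each with its distance and its bond order. 2% into the stretch of the path in which the bonds change, the electronic energy at B3LYP-D3(BJ)/def2-SVP in the gas phase stands at 41.5 kcal/mol above the minimum at the reactant end of the path; C1-N4 is 2.46 Å long (bond order 0.01), C1-C8 is 1.87 Å long (0.89).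

The next thing to locate is the top of the climb. The transition state comes at 63% of the stretch of the path in which the bonds change, and judged by how far the bond changes have come, the transition state is central. The calculation assigns the step a barrier in electronic energy above the minimum at the reactant end of the path at B3LYP-D3(BJ)/def2-SVP in the gas phase that comes to 93.6 kcal/mol. Beside it stands a barrier in electronic energy above the minimum at the reactant end of the path at ωB97M-V/def2-TZVP//B3LYP-D3(BJ)/def2-SVP in the gas phase that comes to 99.3 kcal/mol.

What do the two bonds look like at that saddle point? 63% into the stretch of the path in which the bonds change, the electronic energy at B3LYP-D3(BJ)/def2-SVP in the gas phase stands at 93.6 kcal/mol above the minimum at the reactant end of the path; C1-N4 is 2.15 Å long (bond order 0.30), C1-C8 is 2.58 Å long (0.35). Which of the two has made the greater part of its change there? At the transition state, C1-C8 is further along than C1-N4.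

The remaining question concerns the sequence over the whole stretch. Along the path the bonds change in one stage. C1-C8 reaches half of its change at 53% of the stretch of the path in which the bonds change, and C1-N4 reaches half of its change at 73% of that stretch. As for the sequence, along the path C1-N4 lags behind C1-C8.

Past the saddle point, the same two distances and bond orders are the things to read once more. 76% into the stretch of the path in which the bonds change, the electronic energy at B3LYP-D3(BJ)/def2-SVP in the gas phase stands at 88.7 kcal/mol above the minimum at the reactant end of the path; C1-N4 is 2.00 Å long (bond order 0.50), C1-C8 is 2.65 Å long (0.14). At 76% of that stretch the path is not yet at its end: the energy there lies 25.6 kcal/mol above the minimum at the product end of the path. The step carries a reaction energy of 63.1 kcal/mol in electronic energy between the minima at the two ends of the path at B3LYP-D3(BJ)/def2-SVP in the gas phase.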